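In `[N-:8]=[N+:5]=[O:3].Brc1ccc(C[C:7]#[CH:9])cc1>>Brc1ccc(C[c:7]2[o:3][n:5][n:8][cH:9]2)cc1` the bonds that have to be made are O3-C7 and N8-C9, and no bond is drawn as lost outright. The step drawn here, read from left to right, is a 1,3-dipolar cycloaddition of nitrous oxide to an alkyne. The left side holds two molecules. Nitrous oxide, `[N-:8]=[N+:5]=[O:3]`, is an unbranched chain of three atoms, N8, N5 and O3, joined by two double bonds, with a formal negative charge on N8 and a formal positive charge on N5. The alkyne `Brc1ccc(C[C:7]#[CH:9])cc1` has its triple bond between C7 and C9. C9 is the terminal carbon and bears one hydrogen; C7 bears a methylene group, which links it to a benzene ring with a bromine para to that methylene group. The right side holds one molecule, `Brc1ccc(C[c:7]2[o:3][n:5][n:8][cH:9]2)cc1`, with a five-membered ring of one oxygen, two nitrogens and two carbons. In that ring O3 stands between C7 and N5, and N8 between N5 and C9. O3-N5 drops to a single bond in this drawing, and the formal charges on N8 and N5 are gone. C7-C9, the triple bond of the alkyne, is a ring bond on the product side, double in the alternating drawing of the ring. The geometries come from B3LYP-D3(BJ)/def2-SVP and stay the same at both levels; electronic energies in the gas phase are used throughout; by reaction energy is meant the difference between the separate, relaxed molecules of the two sides. This step's reaction energy is -47.1 kcal/mol at B3LYP-D3(BJ)/def2-SVP and -41.8 kcal/mol at B3LYP-D3(BJ)/def2-TZVP, a shift of +5.3 kcal/mol. Within the class, over 119 counted steps, the median shift is +5.8 kcal/mol and eight of ten fall between +5.3 kcal/mol and +6.3 kcal/mol; among those counted, this step lies at the lower end of that span. For a further step of this class, the class's rule gives that step's reaction energy at B3LYP-D3(BJ)/def2-TZVP as the one at B3LYP-D3(BJ)/def2-SVP plus 5.8 kcal/mol; 0.5 kcal/mol is the margin (how far that span reaches from its median); the margin tells how well the one level can stand in for the other in this class, not how accurate either is. Applied to this step, the rule turns -47.1 kcal/mol into -41.3 kcal/mol (plus 5.8 kcal/mol); at B3LYP-D3(BJ)/def2-TZVP the calculation gives -41.8 kcal/mol; the two values lie 0.5 kcal/mol apart, inside the margin; the rule aside, 5.3 kcal/mol separates the value at B3LYP-D3(BJ)/def2-SVP from the value at B3LYP-D3(BJ)/def2-TZVP.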